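As drawn, the reactant `C=[N:7][n:2]1[cH:4][c:6](C)[n:5][n:1]1` is a five-membered ring of three nitrogens and two carbons. The ring nitrogen N2 bears an exocyclic methyleneamino group through N7. Next to N2 on one side stands the ring carbon C4, which carries a hydrogen, and on the other side the ring nitrogen N1. C6, the neighbour of C4, bears a methyl group and is joined to N5. In the product `C=[N:7][CH:4]1[N:2]=[N:1][N:5]=[C:6]1C` the same methyleneamino group sits on C4, which now has four substituents. With labels the step reads `C=[N:7][n:2]1[n:1][n:5][c:6](C)[cH:4]1>>C=[N:7][CH:4]1[C:6](C)=[N:5][N:1]=[N:2]1`. The N2-N7 bond breaks and the C4-N7 bond forms. In the drawn product the double bonds of the ring lie between N2 and N1 and between C6 and N5.

What would one expect from these structures alone? The forecaster reasoned that the ring as a whole would pay for the shift, since its delocalised electron system would give way to localised double bonds. It reasoned that the step should therefore run uphill, and that the transition state should then lie toward the product side. The forecaster pictured N7 sliding across the edge of the ring while staying partly bonded to both N2 and C4, so it expected the two bonds to change in concert. No intermediate and no second event were expected, only one saddle point in a single stage. The forecaster judged that disrupting the ring and bridging two adjacent ring atoms should make the shift difficult, and it expected the barrier to reflect that.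

Two conventions are needed for following the path. On energies, barriers are counted from the minimum at the reactant end of the path; unless something else is named they are given in electronic energy, in the gas phase, at B3LYP-D3(BJ)/def2-SVP. On the bonds, by bond order is meant the Wiberg bond order in the IAO basis, by charge the IAO charge.

At the reactant end, the thing to look at is how N7 stands relative to N2 and C4: at 3% of the stretch of the path in which the bonds change the electronic energy at B3LYP-D3(BJ)/def2-SVP in the gas phase is 37.5 kcal/mol above the minimum at the reactant end of the path, with C4-N7 at 2.20 Å (bond order 0.03), N2-N7 at 1.47 Å (0.97). The next question is where the saddle point falls within the stretch. On its location, the blind forecast that the transition state would be late does not hold: judged by how far the bond changes have come, the transition state is central. The height of that saddle point is the quantity of main interest in a shift of this kind, and the computed path shows a barrier of 66.3 kcal/mol in electronic energy above the minimum at the reactant end of the path at B3LYP-D3(BJ)/def2-SVP in the gas phase. A single-point evaluation on the same geometries yields a barrier of 64.9 kcal/mol in electronic energy above the minimum at the reactant end of the path at ωB97M-V/def2-TZVP//B3LYP-D3(BJ)/def2-SVP in the gas phase. Set against the first of these values, the blind forecast of 52.0 kcal/mol for the barrier in electronic energy above the minimum at the reactant end of the path at B3LYP-D3(BJ)/def2-SVP in the gas phase came out 14.3 kcal/mol too low.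

Beyond the saddle point the same two distances remain the ones to watch, now at the product end, where N7 has come to C4: at 99% of the stretch of the path in which the bonds change the electronic energy at B3LYP-D3(BJ)/def2-SVP in the gas phase is 31.6 kcal/mol above the minimum at the reactant end of the path, with C4-N7 at 1.56 Å (bond order 0.92), N2-N7 at 2.27 Å (0.03).

Two matters of the course of the reaction remain. Regarding the number of events along the way, the blind forecast that the path would run in one stage holds: along the path the bonds change in one stage. The forecast that the two bonds would change together along the path is left without a verdict here.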